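The cyanomethyl member: `CCC[C:7]#[N+:1][S-:2].N#CC[CH:4]=[CH2:6]>>CCC[C:7]1=[N:1][S:2][CH2:6][C@H:4]1CC#N`

The methylthio member: `CCC[C:7]#[N+:1][S-:2].CS[CH:4]=[CH2:6]>>CCC[C:7]1=[N:1][S:2][CH2:6][C@@H:4]1SC`

The two reactions drawn here belong to one class: read from left to right, each is a 1,3-dipolar cycloaddition of a nitrile sulfide to an alkene.

The one change between the two structures is the group on C4 of the alkene: a cyanomethyl group in the cyanomethyl member, a methylthio group in the methylthio member. That group stands on an atom that gains a bond. In the cyanomethyl member a methylene carbon is joined to C4 and carries the cyano group; in the methylthio member a sulfur atom is joined to C4 and carries a methyl group. The other partner is the same molecule in both members: a nitrile sulfide with a propyl chain on C7, then N1 with a positive formal charge and S2 with a negative one. The other end of the alkene, C6, is a bare methylene. Two new bonds form in each member: C7-C4 and S2-C6. C4-C6 drops to a single bond, and C7-N1, drawn triple in the nitrile sulfide, stands as a double bond in the product. Each product is a five-membered ring holding one sulfur and one nitrogen. In it the propyl chain stands on C7, and the varied group on the neighbouring C4, which keeps its one hydrogen.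

The two barriers have the same kind of zero: the separated molecules; all barriers here are electronic energies from one level, B3LYP-D3(BJ)/def2-SVP; the energies in both media rest on the geometries optimised in the gas phase; no lower barrier is named where the two lie within 1.0 kcal/mol.

In the gas phase the barrier is 3.8 kcal/mol for the cyanomethyl member and 5.6 kcal/mol for the methylthio member; the cyanomethyl member's is the lower by 1.8 kcal/mol.

The cyanomethyl member's barrier stands at 6.6 kcal/mol and the methylthio member's at 7.7 kcal/mol in a conductor-like polarizable continuum model of toluene; between the two lies a gap of 1.1 kcal/mol, the cyanomethyl member being the lower.

The change from the gas phase to the conductor-like model of toluene moves the cyanomethyl member's barrier by +2.8 kcal/mol and the methylthio member's by +2.1 kcal/mol; with its sign, as the methylthio member's barrier less the cyanomethyl member's, the gap reads +1.8 kcal/mol and then +1.1 kcal/mol: a move of 0.7 kcal/mol.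

Taking the counted pairs of the class together, 522 pairs of 364 reactions, a gap moves by 0.3 kcal/mol in the median where a barrier moves by 1.5 kcal/mol (sizes alone), and by 0.6 kcal/mol or less in eight pairs of ten; 284 of the pairs have a gap that is called in the gas phase: in the conductor-like model of toluene the order is kept in 258 of these, turned round in none and too close to call in 26; this pair is one of those counted.

For a further pair of this class, the gap in the conductor-like model of toluene is usually found within 0.6 kcal/mol of the gap in the gas phase; a barrier by itself moves by 1.5 kcal/mol in the median, at least twice as far as a gap (0.3 kcal/mol); the 0.6 kcal/mol comes from the spread of the gaps' moves and says nothing of the error of the continuum model.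

With 0.7 kcal/mol, the move of this pair's gap lies beyond the allowance of 0.6 kcal/mol; and the order stands: the lower barrier is the cyanomethyl member's in the gas phase and in the conductor-like model of toluene.

How often such an estimate holds was counted on some computed cases of the class; for further cases it may hold less often.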